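Student: I have this step in front of me. What do its structures show, and what margin should I keep on a further step of its class?

Tutor: Start with the groups at the reacting atoms in the drawing, `CS(=O)(=O)[C-:6]([N+:1](C)=[CH2:8])[C:4](CC#N)=[O:5]>>CS(=O)(=O)[C:6]1=[C:4](CC#N)[O:5][CH2:8][N:1]1C`. C6 carries a methylsulfonyl group and stands between N1 and C4. N1 carries a methyl group, and on its other side lies C8, a methylene end with two hydrogens. C4 carries a cyanomethyl group, and O5 is the carbonyl oxygen on C4. As drawn, from left to right, this step is a ring closure of an acyl azomethine ylide to a 4-oxazoline.

The reactant, `[CH2:8]=[N+:1](C)[C-:6]([C:4](=[O:5])CC#N)S(C)(=O)=O`, is an open chain with two formal charges: minus on C6 and plus on N1, which is double-bonded to C8. The product, `C[N:1]1[CH2:8][O:5][C:4](CC#N)=[C:6]1S(C)(=O)=O`, is neutral and has a five-membered ring. As drawn, no bond breaks outright. The one new bond is C8-O5, and it closes the ring. N1-C8 drops to a single bond. C4-O5 drops to a single bond as well. C6-C4 rises to a double bond. On the product side, C8 stands between N1 and O5, and the ring double bond carries the methylsulfonyl group at C6 and the cyanomethyl group at C4.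

Both levels are run on one set of geometries, from B3LYP-D3(BJ)/def2-SVP; electronic energies in the gas phase are used throughout; each reaction energy is taken between the reactant and the product, each at its lowest located minimum. This step's reaction energy reads -12.3 kcal/mol at M06-2X/def2-TZVP and -13.4 kcal/mol at ωB97M-V/def2-TZVP: the reaction energy shifts by -1.1 kcal/mol. Over 55 counted steps of this class, shifts run from -1.5 kcal/mol to -0.7 kcal/mol in eight cases of ten, with a median of -1.2 kcal/mol; among those counted, this step lies inside that span. For a further step of this class, the class's rule gives that step's reaction energy at ωB97M-V/def2-TZVP as the one at M06-2X/def2-TZVP less 1.2 kcal/mol, usually to within 0.5 kcal/mol, that span's farthest reach from its median; the margin is on the shift between the two levels alone, not on how accurate either level is. This step by the rule: -12.3 kcal/mol less 1.2 kcal/mol comes to -13.5 kcal/mol; the calculation at ωB97M-V/def2-TZVP has -13.4 kcal/mol; the two values lie 0.1 kcal/mol apart, inside the margin; taken over unchanged, the value at M06-2X/def2-TZVP would lie 1.1 kcal/mol from the one at ωB97M-V/def2-TZVP.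

How often such an estimate holds was counted on some computed cases of the class; for further cases it may hold less often.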